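`[CH:3]#[N+:5][CH2-:7].N#Cc1cccc([C:8]#[CH:6])c1`

Both reactions start from the same small molecule, `[CH:3]#[N+:5][CH2-:7]`, with a formal positive charge on N5 and a formal negative charge on the methylene carbon C7. Both bring it to a terminal alkyne and form the same two bonds in the same step: C3-C6 and C7-C8. A ring closes through C3, N5, C7, C8 and C6. C6-C8 is drawn triple in the alkyne and double in the ring, and C3-N5 likewise goes from triple to double.

What is changed? Only the group on C8. The reaction of `C#Cc1cccc(C#N)c1` is drawn as `[CH:3]#[N+:5][CH2-:7].N#Cc1cccc([C:8]#[CH:6])c1>>N#Cc1cccc([C:8]2=[CH:6][CH:3]=[N:5][CH2:7]2)c1`, and that of `C#CC(OC)OC` as `[CH:3]#[N+:5][CH2-:7].COC(OC)[C:8]#[CH:6]>>COC(OC)[C:8]1=[CH:6][CH:3]=[N:5][CH2:7]1`. One member carries a 3-cyanophenyl group, the other a dimethoxymethyl group. C8 gains a bond in the reaction, and the change sits directly on that reacting atom. C6, at the other end of the alkyne, carries hydrogen in both members.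

How high is the barrier in each member? Unless something else is named, an energy here is an electronic energy at ωB97M-V/def2-TZVP on geometries from B3LYP-D3(BJ)/def2-SVP in the gas phase, and a barrier is counted from the separated molecules. In the calculation, going from the dimethoxymethyl member to the 3-cyanophenyl member raises the barrier in electronic energy above the separated molecules at ωB97M-V/def2-TZVP//B3LYP-D3(BJ)/def2-SVP in the gas phase by 1.4 kcal/mol, from 6.3 kcal/mol to 7.7 kcal/mol.

What do the transition states look like? The bond to ask about at the outset is C7-C8, at the carbon that carries the group, and then C3-C6, at the other end of the alkyne. Charges are IAO charges and bond orders are Wiberg bond orders in the IAO basis, at B3LYP-D3(BJ)/def2-SVP. Which of the two has come further in the dimethoxymethyl member? At the transition state of the dimethoxymethyl member, C3-C6 and C7-C8 are about equally far along.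

How evenly do the two bonds form in each member? The synchronicity at the transition state of the dimethoxymethyl member, 0.99, is larger than that at the transition state of the 3-cyanophenyl member, 0.83. As for the place on the path, the transition state is early in both members. Several other measures can be set side by side: the two members are about the same in the mean share of their change in bond order that the two forming bonds have made, the charge on C7 and the charge on C6, all at the transition state.

What charge sits on the carbon that carries the group? The optimised structures have C8 with a charge of -0.10 e at the transition state of the dimethoxymethyl member and C8 with a charge of -0.08 e at the transition state of the 3-cyanophenyl member. And on the carbon that bonds to C6? The charge on C3 at the transition state of the dimethoxymethyl member, -0.13 e, is more negative than that at the transition state of the 3-cyanophenyl member, -0.10 e.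

Where does the step end? The calculation finds that the reaction energy in electronic energy between the separate, relaxed molecules of the two sides at ωB97M-V/def2-TZVP//B3LYP-D3(BJ)/def2-SVP in the gas phase for the 3-cyanophenyl member, -96.0 kcal/mol, is higher than that for the dimethoxymethyl member, -98.6 kcal/mol.

And what of the barrier from the method that supplied the geometries? Here the computed result is that the barrier in electronic energy above the separated molecules at B3LYP-D3(BJ)/def2-SVP in the gas phase for the dimethoxymethyl member, 3.5 kcal/mol, is lower than that for the 3-cyanophenyl member, 4.6 kcal/mol.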